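What is made and what is lost when this trimethylsilyloxy triazine meets bromoacetylene?

Start with the groups on the reacting atoms in the drawing, `C[Si](C)(C)O[c:7]1nc[cH:9][n:3][n:6]1.Br[C:5]#[CH:4]>>C[Si](C)(C)O[c:7]1nc[cH:9][cH:4][c:5]1Br.[N:3]#[N:6]`: C7 carries a trimethylsilyloxy group through its oxygen, C5 carries bromine, and C4 and C9 each carry one hydrogen. As drawn, from left to right, this step is a Diels-Alder reaction of a triazine or pyridazine with an alkyne in which dinitrogen leaves in the same kinetic step. From the saddle point the path followed at this level leads down to the aromatic ring and dinitrogen and passes the bicyclic adduct's geometry without stopping at a minimum.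

The left side holds two molecules. One is a six-membered ring of three nitrogens and three carbons: C7 stands between N6 and an unlabelled ring nitrogen, N6 is bonded to N3, N3 to C9, and C9 to an unlabelled ring carbon that leads back to that nitrogen. The other is a two-carbon alkyne, with C5 and C4 joined by a triple bond. The right side also holds two molecules. One is a pyridine ring with a single nitrogen, the one that stood next to C7 in the triazine; the trimethylsilyloxy group on C7 and the bromine on C5 stand on neighbouring ring atoms. The other is dinitrogen, made of N3 and N6 and held by a triple bond. New on the product side are C7-C5 and C9-C4, which place C5 and C4 in the ring where N6 and N3 stood. Gone are C7-N6 and N3-C9.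

The geometries come from B3LYP-D3(BJ)/def2-SVP and stay the same at both levels; the comparison is of electronic energies in the gas phase; a reaction energy is the difference between the separate, relaxed molecules of the two sides. This step's reaction energy is -103.5 kcal/mol at B3LYP-D3(BJ)/def2-SVP and -105.5 kcal/mol at ωB97M-V/def2-TZVP; the shift is -2.0 kcal/mol. For this class (156 counted steps), the shift has a median of -2.1 kcal/mol, eight of ten from -3.2 kcal/mol to -1.1 kcal/mol; this step, one of those counted, lies inside that span. As to a further step of the class, take 2.1 kcal/mol off the value at B3LYP-D3(BJ)/def2-SVP, and the result estimates that step's reaction energy at ωB97M-V/def2-TZVP, with a margin of 1.1 kcal/mol, as far as that span reaches from the median; it is the shift's spread that the margin measures: how near either level comes to the true value is another matter. Applied to this step, the rule turns -103.5 kcal/mol into -105.6 kcal/mol (less 2.1 kcal/mol); the value computed at ωB97M-V/def2-TZVP is -105.5 kcal/mol, a gap of 0.1 kcal/mol, inside the margin.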